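`CC(C)[C:1]#[N+:2][O-:8].COC[CH:3]=[S:6]`

A student asks: if only the group on C1 changes in this ring closure, what happens to the barrier, and which other quantity changes along with it?

The position that varies is the group on C1, and four groups are tried there: isopropyl, bromo, cyano and cyclopropyl. Let us take it slowly and draw the isopropyl case in full, with labels on the reacting atoms: `CC(C)[C:1]#[N+:2][O-:8].COC[CH:3]=[S:6]>>COC[C@@H:3]1[O:8][N:2]=[C:1](C(C)C)[S:6]1`. Two molecules stand on the left. In `CC(C)[C:1]#[N+:2][O-:8]`, C1 carries the isopropyl group and is joined by a triple bond to N2. N2 holds a positive formal charge and is bonded to O8, which holds a negative formal charge. The second molecule, `COC[CH:3]=[S:6]`, is the same in all four members: C3 is double-bonded to S6 and carries a methoxymethyl chain.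

Now follow the atoms across the arrow. Two bonds form, C1-S6 and O8-C3, and the reacting atoms form a ring of five atoms. Walk around it in the product `COC[C@@H:3]1[O:8][N:2]=[C:1](C(C)C)[S:6]1`: C1 to S6, S6 to C3, C3 to O8, O8 to N2, and N2 back to C1. S6-C3 drops to a single bond, and C1-N2 is drawn as a double bond on the right. The product carries no formal charges. All four members share this drawing: the same two new bonds, the same ring, the same atoms taking up each bond.

What differs sits in one place. The other three reactants are `[O-:8][N+:2]#[C:1]Br`, `N#C[C:1]#[N+:2][O-:8]` and `[O-:8][N+:2]#[C:1]C1CC1`. In each of them the group is bonded directly to C1, the atom that takes up S6. O8 lies two bonds away from C1, through N2. C3 and its methoxymethyl chain stay the same throughout.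

We can sort the groups by the atom bonded to C1. The bromo group is attached through bromine, and the other three are attached through carbon. Among those three, the cyano group offers a carbon triple-bonded to its own nitrogen. Isopropyl and cyclopropyl each offer a saturated carbon with two other carbons on it, and in cyclopropyl these three carbons close a three-membered ring.

That leaves the open questions. How high is the barrier for each group? And what changes with it: the energy of the whole reaction, or something at the transition state?

A word on the energies that come now: energies are given in electronic energy at ωB97M-V/def2-TZVP//B3LYP-D3(BJ)/def2-SVP in the gas phase and a barrier is counted from the separated molecules, unless something else is named. Take the isopropyl and bromo groups side by side, one attached through carbon and one through bromine: the barrier in electronic energy above the separated molecules at ωB97M-V/def2-TZVP//B3LYP-D3(BJ)/def2-SVP in the gas phase for the isopropyl member, 0.9 kcal/mol, and that for the bromo member, 1.9 kcal/mol, are about the same. Now set the two remaining groups next to each other: in the calculation, the barrier in electronic energy above the separated molecules at ωB97M-V/def2-TZVP//B3LYP-D3(BJ)/def2-SVP in the gas phase for the cyano member, 5.9 kcal/mol, is higher than that for the cyclopropyl member, 0.8 kcal/mol. The series spans a range of 5.1 kcal/mol between the lowest and the highest value of the barrier in electronic energy above the separated molecules at ωB97M-V/def2-TZVP//B3LYP-D3(BJ)/def2-SVP in the gas phase in the series.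

Next comes the energy of the whole step, from the two separate molecules to the ring. In rising order of the reaction energy in electronic energy between the separate, relaxed molecules of the two sides at ωB97M-V/def2-TZVP//B3LYP-D3(BJ)/def2-SVP in the gas phase: the bromo member, -56.1 kcal/mol; the cyclopropyl member, -51.0 kcal/mol, and the cyano member, -50.5 kcal/mol, and the isopropyl member, -50.3 kcal/mol, about the same.

Now to the transition state itself. Bond orders are Wiberg bond orders in the IAO basis, at B3LYP-D3(BJ)/def2-SVP. How far has each of the two new bonds come there? The transition state is early in all four members. Each member has two percentages, one for each new bond, and we can read them group by group, starting with isopropyl. C1-S6 stands at 24% of its change in bond order at the transition state of the isopropyl member, and O8-C3 stands at 23% of its change in bond order. At the transition state of the isopropyl member, C1-S6 and O8-C3 are about equally far along. Now the bromo group. C1-S6 stands at 21% of its change in bond order at the transition state of the bromo member, and O8-C3 stands at 18% of its change in bond order. The cyano group is next. C1-S6 stands at 26% of its change in bond order at the transition state of the cyano member, and O8-C3 stands at 20% of its change in bond order. That leaves cyclopropyl. C1-S6 stands at 24% of its change in bond order at the transition state of the cyclopropyl member, and O8-C3 stands at 25% of its change in bond order. O8-C3 and C1-S6 are about equally far along at the transition state of the cyclopropyl member.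

Percentages are one view of the transition state, and distances are another. Take C1-S6, the new bond at the carbon that bears the group. The optimised structures show a C1-S6 distance of 2.48 Å at the transition state of the isopropyl member and a C1-S6 distance of 2.52 Å at the transition state of the bromo member. Alongside them stand a C1-S6 distance of 2.45 Å at the transition state of the cyano member and a C1-S6 distance of 2.49 Å at the transition state of the cyclopropyl member.

Then comes the other new bond, O8-C3, between the two atoms at the opposite side of the ring from the group. In rising order of the length of O8-C3 at the transition state: the cyclopropyl member, 2.25 Å; the isopropyl member, 2.30 Å; the cyano member, 2.41 Å, and the bromo member, 2.42 Å, about the same. Does the O8-C3 distance go along with the barrier in these four members? Among the four members, in every pair that differs in both, the lower barrier in electronic energy above the separated molecules at ωB97M-V/def2-TZVP//B3LYP-D3(BJ)/def2-SVP in the gas phase goes with the shorter O8-C3 distance at the transition state; in one further pair the barrier differs though that distance does not.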